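`C[Si](C)(C)[CH:4]=[N+:1]=[N-:3].FC(F)[C:5]#[CH:7]`

Look at the two molecules as drawn, and start with what sits on the reacting atoms. In the diazo compound, C4 carries one hydrogen and a trimethylsilyl group. It is joined to N1, which is joined in turn to the terminal nitrogen N3. In the alkyne, C5 carries a difluoromethyl group, and C7, at the other end of the triple bond, carries a hydrogen. You have this on the board: `C[Si](C)(C)[CH:4]=[N+:1]=[N-:3].FC(F)[C:5]#[CH:7]>>C[Si](C)(C)[C@@H:4]1[N:1]=[N:3][CH:7]=[C:5]1C(F)F`. The step drawn here, read from left to right, is a 1,3-dipolar cycloaddition of a diazo compound to an alkyne.

What has to change? Two bonds form, C4-C5 and N3-C7. C4-N1 drops to a single bond. C5-C7, triple on the left, is drawn double on the right. Walk round the drawn product and you count a ring of five atoms: C4, N1, N3, C7 and C5. At the saddle point, too, the reacting atoms form a ring of five atoms.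

Where do the energies come from? The saddle point and the minima on both sides were optimised at B3LYP-D3(BJ)/def2-SVP, and each other level you meet today is a single point on those geometries. Two questions are open. How high is the barrier at each level, and how far apart do the levels stand for this one saddle point?

The setting, unless another is named: electronic energy, B3LYP-D3(BJ)/def2-SVP, the gas phase, with a barrier measured from the separated molecules. What does the climb cost at the geometry's own level? The calculation finds a 5.3 kcal/mol barrier at B3LYP-D3(BJ)/def2-SVP in the gas phase, in electronic energy, above the separated molecules. The whole step comes with a -62.7 kcal/mol reaction energy at B3LYP-D3(BJ)/def2-SVP in the gas phase, in electronic energy, between the separate, relaxed molecules of the two sides.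

Now for the first of the single points. You read a 13.7 kcal/mol barrier at B3LYP/def2-SVP//B3LYP-D3(BJ)/def2-SVP in the gas phase, in electronic energy, above the separated molecules. Beside it stands a -54.1 kcal/mol reaction energy at B3LYP/def2-SVP//B3LYP-D3(BJ)/def2-SVP in the gas phase, in electronic energy, between the separate, relaxed molecules of the two sides. What does the dispersion term do to this barrier? At B3LYP-D3(BJ)/def2-SVP, in electronic energy, the D3(BJ) dispersion term lowers the barrier, counted from the separated molecules, by 8.4 kcal/mol.

Last comes the other single point. How high is the barrier there? You get a 13.2 kcal/mol barrier at M06-2X/def2-TZVP//B3LYP-D3(BJ)/def2-SVP in the gas phase, in electronic energy, above the separated molecules. For the whole step, the computed value is a -57.4 kcal/mol reaction energy at M06-2X/def2-TZVP//B3LYP-D3(BJ)/def2-SVP in the gas phase, in electronic energy, between the separate, relaxed molecules of the two sides. And the shift for this barrier? Set against B3LYP-D3(BJ)/def2-SVP, M06-2X/def2-TZVP//B3LYP-D3(BJ)/def2-SVP raises the barrier, counted from the separated molecules, by 7.9 kcal/mol; both barriers are in electronic energy in the gas phase.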